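Read off the structures, the reacting atoms of `c1ccc(Oc2cn[c:2]([N:5]=[N+:7]=[N-:1])[n:6]c2)cc1` lie at one edge of a pyrimidine ring. C2, the ring carbon between the two ring nitrogens, carries the azide group through N5. The chain continues through N7, which has a formal positive charge, to the terminal N1, which has a formal negative charge. N6 is one of the two ring nitrogens flanking C2 and carries no substituent. The other flanking ring nitrogen bears no label and appears in none of the bond changes. The carbon opposite C2 across the pyrimidine ring bears a phenoxy group, whose oxygen links the pyrimidine ring to a phenyl ring. This group is attached neither to C2 or N6 nor to an atom directly bonded to them.

The step is an intramolecular ring closure. N6-N1 forms, joining the end of the azide chain to the ring nitrogen beside the chain's point of attachment. C2-N5 gains double-bond character. As drawn, no bond breaks, and no atom enters or leaves, and the two species are isomers.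

The product is `c1ccc(Oc2cn[c:2]3[n:5][n:7][n:1][n:6]3c2)cc1`, drawn without formal charges. It consists of two fused rings: a five-membered ring of four nitrogens and one carbon, and a six-membered ring of two nitrogens and four carbons. The new ring runs through C2, N5, N7, N1 and N6, and it shares with the original pyrimidine ring the edge between C2 and N6. N6 is now bonded to three atoms: C2, N1 and a ring carbon. The phenoxy group stays on its carbon, still opposite C2 in the original ring, and the phenyl ring is unchanged.

For this reaction's class there is a card, counted over 38 reactions that we computed ourselves; as drawn, each is an azide-tetrazole ring closure, and each has a path that joins its two ends; all of them start from a 2-azidopyrimidine with a group at position 5. A barrier counts from the minimum at the reactant end of the path; all energies are electronic, at ωB97M-V/def2-TZVP//B3LYP-D3(BJ)/def2-SVP in the gas phase. From 23.9 kcal/mol to 24.5 kcal/mol run the middle eight tenths of the card's barriers; the median of all is 24.2 kcal/mol. As an estimate for a member left out, the median of the others has a mean absolute error of 0.2 kcal/mol; for 100% of the members it lies within two kcal/mol. Made without this reaction, the estimate is 24.1 kcal/mol. Calculated, the barrier is 24.3 kcal/mol. That lies inside the span of the card's middle eight tenths. The estimate missed by 0.2 kcal/mol, too low; that is about as large as the card's mean error of 0.2 kcal/mol. At the saddle point, for N6-N1 the card's middle eight tenths run from 1.93 Å to 1.94 Å, the card's estimate is 1.93 Å, the calculated length 1.93 Å. The saddle point is early, judged by how far the bond changes have come.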